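In `c1cncc(C2(c3cccnc3)C[C:3](=[O+:2][O-:4])C2)c1>>c1cncc(C2(c3cccnc3)C[C:3]3(C2)[O:4][O:2]3)c1` one bond has to be made, C3-O4, and none has to be broken. As drawn, from left to right, this step is a closure of a carbonyl oxide to a dioxirane. The reactant is built on a four-membered carbon ring. C3 is one corner of that ring and carries no hydrogen. Two methylene groups link C3 to the ring carbon across from it, which is quaternary. That quaternary carbon bears two pyridine rings, alike as drawn, each attached through a carbon that is separated from the ring nitrogen by one further carbon. Outside the carbon ring, C3 is double-bonded to O2, and O2 is bonded in turn to the terminal oxygen O4, whose only neighbour is O2. The drawing places a formal positive charge on O2 and a formal negative charge on O4. In the step, C3-O4 forms and C3-O2 drops to a single bond. The new bond closes a ring of C3, O2 and O4, and the product carries no formal charges. C3 now bears two oxygens and two methylene groups, and it is the spiro atom common to the new ring and the carbon ring. Gas phase, electronic energies, barriers from the reactant at its lowest located minimum; the geometries come from B3LYP-D3(BJ)/def2-SVP. 19.5 kcal/mol at M06-2X/def2-TZVP, 16.9 kcal/mol at ωB97M-V/def2-TZVP: this step's barrier moves by -2.6 kcal/mol between the two. The moves of 32 steps computed alike in its class have the median -2.5 kcal/mol; eight of ten moves range from -2.8 kcal/mol to -2.3 kcal/mol: this step lies inside that span. For a next step computed alike, put the ωB97M-V/def2-TZVP barrier at the M06-2X/def2-TZVP barrier plus the class's median, allowance 0.3 kcal/mol: the sum lay that near in eight of ten or more of the steps counted. The bare distance between this step's two barriers is 2.6 kcal/mol; the class's median added gives a sum of 17.0 kcal/mol, 0.1 kcal/mol away: within the allowance. None of the 32 steps counted is this step.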